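`N[c:8]1[n:1][nH][c:5](N)[c:6]1N`

An amino group sits on each of the carbons C5, C6 and C8, and the nitrogen N1 is bonded to its two ring neighbours alone, in the step drawn as `N[c:8]1[n:1][nH][c:5](N)[c:6]1N>>N[C:8]1=[C:6](N)[C:5]2(N)N[N:1]12`. The class of this step gathers steps that start from one molecule, drawn from two public data sets and recomputed alike, in each of which, as here, a carbon-nitrogen bond forms, an aromatic carbon-carbon bond becomes a double bond, an aromatic carbon-carbon bond becomes a single bond, two aromatic carbon-nitrogen bonds become single bonds and an aromatic nitrogen-nitrogen bond becomes a single bond. For the class it counts which bonds change and which of them share an atom, nothing else in the molecule; no member has more than 10 non-hydrogen atoms.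

What is the reactant? It is a pyrazole with three amino groups: a five-membered aromatic ring of C8, N1, the nitrogen bearing hydrogen, C5 and C6. N1 and C5 are both bonded to that nitrogen, with no bond between them.

Which bonds change? C5-N1 forms, a new bond across the ring. C5-C6 drops to a single bond, C8-C6 rises to a double bond and C8-N1 drops to a single bond.

What is new in the product? The C5-N1 bond divides the five-membered ring into a three-membered ring of C5, N1 and the nitrogen bearing hydrogen, and a four-membered ring of C5, N1, C8 and C6, the two rings sharing that bond. C5 is now a saturated carbon bearing its amino group, C6 and two ring nitrogens. N1 bears three ring atoms, and the double bond between C8 and C6 has an amino group at each end.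

Barriers from the minimum at the reactant end of the path, in electronic energy, in the gas phase, on geometries optimised at B3LYP-D3(BJ)/def2-SVP. Between M06-2X/def2-TZVP and ωB97M-V/def2-TZVP this step's barrier moves by -1.7 kcal/mol: from 81.4 kcal/mol to 79.7 kcal/mol. Over 55 steps of the class, computed alike, that change has a median of -2.1 kcal/mol; its middle eight tenths run from -2.4 kcal/mol to -1.7 kcal/mol: this step lies at the upper edge of that span. What to allow for on a next step of this class computed alike: 0.4 kcal/mol around the barrier at M06-2X/def2-TZVP with the class's median added, as in eight of ten or more of these steps. 1.7 kcal/mol is this step's miss with nothing added, 0.4 kcal/mol its miss with the median added (81.4 kcal/mol gives 79.3 kcal/mol, against 79.7 kcal/mol at ωB97M-V/def2-TZVP); the second is within the allowance. This step is itself among the 55 steps counted.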